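`CC(=O)c1ccc(C[S:9][O:5][CH2:8][C:4]#[CH:1])cc1`

A: The ring to watch holds five atoms, C1, C4, C8, O5 and S9, and the reaction as drawn is `CC(=O)c1ccc(C[S:9][O:5][CH2:8][C:4]#[CH:1])cc1>>CC(=O)c1ccc(C[S@@:9]([CH:1]=[C:4]=[CH2:8])=[O:5])cc1`.

B: Read me the left side, atom by atom.

A: On the left, the terminal alkyne carbon C1 is triple-bonded to C4, C4 carries the methylene carbon C8, C8 is bound to O5, and O5 is bound to S9. S9 also holds a benzylic methylene, and that methylene sits on a benzene ring bearing an acetyl group para to it.

B: Now the right side.

A: On the right, S9 holds C1 and a double bond to O5, and C1, C4 and C8 make up an allene with C8 as its methylene end. S9 is bound to two atoms on the left and to three on the right. C1 carries one hydrogen on both sides, C8 carries two on both sides, and C4 carries none on either. The benzyl group and its acetyl group are drawn alike on both sides.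

B: Then list the changes in the ring.

A: C1-S9 forms and C8-O5 breaks. C4-C8 rises to a double bond, O5-S9 rises to a double bond, and C1-C4 is drawn triple on the left and double on the right.

A: The step drawn here, read from left to right, is a [2,3]-sigmatropic rearrangement of a propargylic sulfenate to an allenyl sulfoxide.

B: Then the path. Give me the conventions for its numbers.

A: The level is B3LYP-D3(BJ)/def2-SVP in the gas phase and the energies are given in electronic energy, unless something else is named; a barrier is counted from the minimum at the reactant end of the path. Bond orders are Wiberg bond orders in the IAO basis. Along the path the bonds change in one stage.

B: Keep your eye on C1-S9 and C8-O5. What lengths and orders do they have near the start of the stretch?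

A: 3% into the stretch of the path in which the bonds change, the electronic energy at B3LYP-D3(BJ)/def2-SVP in the gas phase stands at 11.1 kcal/mol above the minimum at the reactant end of the path; C1-S9 is 2.89 Å long (bond order 0.04), C8-O5 is 1.48 Å long (0.88).

B: Where does the transition state lie?

A: The transition state comes at 43% of the stretch of the path in which the bonds change. Judged by how far the bond changes have come at the transition state, 46% on average (under 40% early, over 60% late), the transition state is central; the per cent of the stretch says where it lies on the way, which is another measure.

B: How high does the path go there?

A: The calculation gives a barrier in electronic energy above the minimum at the reactant end of the path at B3LYP-D3(BJ)/def2-SVP in the gas phase that comes to 21.4 kcal/mol. Right beside it stands a barrier in electronic energy above the minimum at the reactant end of the path at ωB97M-V/def2-TZVP//B3LYP-D3(BJ)/def2-SVP in the gas phase that comes to 23.8 kcal/mol.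

B: Stay with C1-S9 and C8-O5. What do the two show beyond the transition state?

A: 74% into the stretch of the path in which the bonds change, the electronic energy at B3LYP-D3(BJ)/def2-SVP in the gas phase stands at 13.3 kcal/mol above the minimum at the reactant end of the path; C1-S9 is 1.98 Å long (bond order 0.70), C8-O5 is 2.32 Å long (0.15). The point at 74% of that stretch is not the path's end: its energy stands 11.6 kcal/mol above the minimum at the product end of the path. The calculation finds a reaction energy in electronic energy between the minima at the two ends of the path at B3LYP-D3(BJ)/def2-SVP in the gas phase that comes to 1.7 kcal/mol. The def2-SVP basis is too small for the bonds of oxidised sulfur. B3LYP-D3(BJ)/def2-SVP puts this step's reaction energy too high: on the same geometries ωB97M-V/def2-TZVP gives -5.0 kcal/mol. In electronic energy the step is therefore downhill, not uphill.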